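What does the step `N#C[C:1]#[N+:9][O-:2].C/[CH:4]=[CH:3]\C#N>>C[C@@H:4]1[C:1](C#N)=[N:9][O:2][C@@H:3]1C#N` do to its bonds, and how high is its barrier?

Two bonds have to be made, C1-C4 and O2-C3, and no bond breaks outright as drawn. Two other bonds keep their atoms but change as drawn: C1-N9 drops to a double bond, and C4-C3 drops to a single bond.

Take the two reactants in turn. The nitrile oxide `N#C[C:1]#[N+:9][O-:2]` is drawn as a chain of three atoms: a cyano group on C1, a triple bond from C1 to N9, and a single bond from N9 to O2. N9 bears a formal positive charge and O2 a formal negative one. The ends of this chain are C1 and O2, and these are the two atoms that take up new bonds. The alkene `C/[CH:4]=[CH:3]\C#N` brings C3 and C4, joined by a double bond. C4 bears a methyl group, C3 bears a cyano group, and each holds one hydrogen. The labels pair the ends: C1 goes to the methyl-bearing C4, and O2 goes to the cyano-bearing C3.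

With both new bonds in place, the chain of three atoms and the two alkene carbons close into the five-membered ring of `C[C@@H:4]1[C:1](C#N)=[N:9][O:2][C@@H:3]1C#N`. Going round it, C1 is double-bonded to N9, N9 is singly bonded to O2, O2 to C3, C3 to C4, and C4 back to C1. N9-O2 is drawn single on both sides, and the formal charges of the nitrile oxide are gone in the product. The cyano groups on C1 and C3 stay in place, as does the methyl group on C4, and neither cyano triple bond takes part. C3 and C4 each end with four different neighbours and are the two stereocentres drawn in the product.

The transition state of this step has the reacting atoms in a ring of five atoms.

Each number in a solvent rests on single points at the gas-phase geometries, in electronic energy at B3LYP-D3(BJ)/def2-SVP, and is set against the gas phase; the barrier is counted from the complex of the two partners; up to 0.5 kcal/mol counts as about the same.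

The calculation gives a barrier of 17.7 kcal/mol in the gas phase.

The conductor-like model lowers the barrier by 2.2 kcal/mol in acetonitrile and lowers it by 1.1 kcal/mol in toluene.

SMD lowers the barrier by 1.7 kcal/mol in acetonitrile and raises it by 0.4 kcal/mol in toluene: the second counts as about the same as in the gas phase.

Between the conductor-like model and SMD the barrier differs most for toluene: by 1.5 kcal/mol, SMD's being the higher.

Charges are IAO charges.

The labelled atoms are C1, N9 and O2 of the nitrile oxide chain and the alkene carbons C3 and C4: C1-C4 and O2-C3 form, C1-N9 drops to a double bond, and C4-C3 drops to a single bond.

Signs aside, the labelled atoms bear 0.16 e less charge at the transition state than at the reactant end of the path.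

In every 100 steps computed alike whose labelled atoms bear over 0.10 e less charge, signs aside, at the transition state, acetonitrile in the conductor-like model lowers the barrier in 31, raises it in 31 and leaves it about the same in 38: this step belongs to the 31 with the lower barrier; in SMD acetonitrile lowers this step's barrier.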